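`Nc1[nH]n[n:9][cH:1]1`

Student: How high is the barrier for moving H1 from C1 to N9 in this aminotriazole, and what does the transition state look like?

Tutor: Let us begin where a forecaster began who saw only the drawn structures. The forecaster thought at once of a shift of a hydrogen atom between two ring atoms that are bonded to each other. The reactant is `Nc1[nH]n[n:9][cH:1]1` and the product is `NC1=[C+:1][NH:9][N-]N1`. C1-H1 breaks and N9-H1 forms, and the three reacting atoms make a ring of three at the transition state. In the product as drawn, C1 carries a formal positive charge and a ring nitrogen a formal negative charge.

The forecaster reasoned that the hydrogen would have to bridge C1 and N9 at once in a tight arrangement. It reasoned that such a transfer could not take a relaxed, linear geometry, and that the bond from carbon to hydrogen would be strong and unpolarized. The forecaster held that the charge-separated product would lie above the reactant, and that the amino group could not compensate for this. The forecaster concluded that the climb should be costly. The forecaster inferred that the transition state should look like the product, with the old bond already stretched and the new one on its way to forming, so a late saddle point was expected.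

Now to the calculation, geometry first. At the start the calculation gives C1-H1 at 1.09 Å at the reactant end of the path. At the saddle point it gives 1.18 Å for N9-H1 and 1.39 Å for C1-H1 at the transition state. When the transfer is over it gives N9-H1 at 1.02 Å at the product end of the path. As for the course of the transfer, the path has a single stage.

To say how far the bonds have changed we need a convention: the charges are IAO charges and the bond orders are of Wiberg's kind, in the IAO basis, at B3LYP-D3(BJ)/def2-SVP. The calculation then gives an N9-H1 bond order of 0.49 at the transition state and a C1-H1 bond order of 0.38. Counted as progress, on average the two forming and breaking bonds stand at 58% of their change in bond order. The calculation also gives a synchronicity of 0.96 at the transition state. On the migrating hydrogen it finds a charge of 0.15 e on H1 at the reactant end of the path and then a charge of 0.30 e on H1 at the transition state.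

Your question about the height needs a convention as well: unless something else is named, an energy here is an electronic energy at ωB97M-V/def2-TZVP on geometries from B3LYP-D3(BJ)/def2-SVP in the gas phase, and a barrier is counted from the minimum at the reactant end of the path. The calculation gives a barrier of 83.4 kcal/mol in electronic energy above the minimum at the reactant end of the path at ωB97M-V/def2-TZVP//B3LYP-D3(BJ)/def2-SVP in the gas phase. You may ask whether this depends on the functional; on this one geometry the barrier in electronic energy above the minimum at the reactant end of the path in the gas phase comes to 83.6 kcal/mol at B3LYP-D3(BJ)/def2-SVP, 84.0 kcal/mol at M06-2X/def2-TZVP and 83.4 kcal/mol at ωB97M-V/def2-TZVP. For the whole step the calculation gives a reaction energy of 37.4 kcal/mol in electronic energy between the minima at the two ends of the path at ωB97M-V/def2-TZVP//B3LYP-D3(BJ)/def2-SVP in the gas phase.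

Now we can go through the guesses one at a time. On the height: the blind forecast of 76.0 kcal/mol for the barrier in electronic energy above the minimum at the reactant end of the path at ωB97M-V/def2-TZVP//B3LYP-D3(BJ)/def2-SVP in the gas phase came out 7.4 kcal/mol too low. On the place of the saddle point: the blind forecast that the transition state would be late does not hold: the saddle point is central. On the forming bond: the blind forecast of 1.30 Å for N9-H1 at the transition state came out 0.12 Å too long, which counts as a hit. On the breaking bond: the forecast of 1.38 Å for C1-H1 came out 0.01 Å too short, which counts as a hit.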